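Picture what the forecaster thought on first seeing `N[c:3]1[n:7][nH][cH:8][c:6]1N` next to `N[C:3]1=[C:6](N)[C@@H:8]2N[N:7]12`: it reasoned that a stabilized five-membered ring would be traded for two small fused rings. Let me take you through that reasoning, then through the calculation.

What can you read off the drawings yourself? The reactant is a five-membered ring with two nitrogens next to each other and an amino group on each of C3 and C6. One new bond, C8-N7, closes across that ring. In the product C3, C6, C8 and N7 make up a four-membered ring. C8, N7 and the nitrogen that carries a hydrogen make up a three-membered ring. The two rings share the new bond.

How did the forecast go from there? The forecaster reasoned that giving up the ring's special stabilization while building two small rings should place the product high above the reactant. It expected a very high barrier on that account, and it thought that the two amino groups should ease the climb somewhat. The forecaster argued that C8 and N7 would both have to bend out of the ring and pyramidalize as the bond closes. From the steep climb it inferred that the transition state should look like the product, that is, late. For the closing contact it expected a distance inside the separation across the intact ring, but it thought that the distance should still exceed that of the finished single bond.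

Now the calculation, geometry first. At the saddle point it gives C8-N7 at 1.88 Å at the transition state, and the finished bond shows C8-N7 at 1.46 Å at the product end of the path. As for the course, the path runs in one stage.

How far along is the new bond? A word on definitions: charges are IAO charges and bond orders are Wiberg bond orders in the IAO basis, at B3LYP-D3(BJ)/def2-SVP. The calculation gives a C8-N7 bond order of 0.50 at the transition state, and C8-N7 stands at 42% of its change in bond order. Around the four-membered ring it finds a C3-C6 bond order of 1.40, a C6-C8 bond order of 1.06 and a C3-N7 bond order of 1.11. Where does the charge sit? The calculation puts -0.15 e on C8 at the reactant end of the path and -0.30 e on N7. The saddle point carries 0.14 e on C8 at the transition state and -0.41 e on N7.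

How high is the climb? The convention comes once: unless something else is named, an energy here is an electronic energy at ωB97M-V/def2-TZVP on geometries from B3LYP-D3(BJ)/def2-SVP in the gas phase, and a barrier is counted from the minimum at the reactant end of the path. The calculation gives a barrier of 100.1 kcal/mol in electronic energy above the minimum at the reactant end of the path at ωB97M-V/def2-TZVP//B3LYP-D3(BJ)/def2-SVP in the gas phase. For the whole step it gives a reaction energy of 74.3 kcal/mol in electronic energy between the minima at the two ends of the path at ωB97M-V/def2-TZVP//B3LYP-D3(BJ)/def2-SVP in the gas phase.

You can now go through the guesses one at a time. On the closing distance: the blind forecast of 1.80 Å for C8-N7 at the transition state came out 0.08 Å too short, which counts as a hit. On the place of the saddle point along the path: the blind forecast that the transition state would be late does not hold: the transition state is central. On the height: the blind forecast of 68.0 kcal/mol for the barrier in electronic energy above the minimum at the reactant end of the path at ωB97M-V/def2-TZVP//B3LYP-D3(BJ)/def2-SVP in the gas phase came out 32.1 kcal/mol too low.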